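The forecaster could see the two drawn ends of the step and the list of bonds that change; it could see no energy, no distance and no bond order. The starting material is `O=C[C@H]1[CH2:6][O:5]1`, a three-membered ring of two carbons and one oxygen with an aldehyde group on one ring carbon. The other ring carbon, C6, is a methylene and carries H6a and H6b. In the step written as `O=C[C@@H]1[O:5][CH2:6]1>>[H][H].O=C[C@@H]1[O+:5]=[C-:6]1`, C6-H6a breaks, C6-H6b breaks and H6a-H6b forms, so that a hydrogen molecule leaves from a single carbon. What remains is `O=C[C@H]1[C-:6]=[O+:5]1`, drawn with a negative formal charge on C6 and a positive one on the neighbouring ring oxygen O5.

The forecaster reasoned that only the lone pair of O5 could support the bare carbon left behind. It thought the aldehyde group too remote from C6 to help. The forecaster concluded that the step would cost a great deal of energy, and that the transition state should therefore look like the products. It expected the two bonds from C6 to hydrogen to stretch unevenly, with H6b moving toward H6a. The forecaster pictured C6-H6b as the strongly stretched bond of the pair. It argued that H6a-H6b should already lie close to its final length, since that new bond would have to pay for what C6 gives up. The barrier was expected to be very high for a saturated carbon next to an ether oxygen, and the small ring of the product was thought to add something to it.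

Now to the optimised saddle point, beginning with its geometry. In the starting epoxide the calculation has C6-H6b at 1.10 Å at the reactant end of the path and C6-H6a at 1.10 Å. At the top of the path it finds H6a-H6b at 1.05 Å at the transition state, against H6a-H6b at 0.76 Å at the product end of the path. On this distance, the blind forecast of 1.00 Å for H6a-H6b at the transition state is 0.05 Å shorter than the calculated value and counts as a hit. The departing hydrogen comes next: the structure shows C6-H6b at 1.67 Å. The forecast of 1.50 Å for C6-H6b is 0.17 Å shorter than the calculated value. For the two bonds from carbon to hydrogen side by side, C6-H6a at the transition state, 1.18 Å, is shorter than C6-H6b, 1.67 Å.

How far have the bonds come? A word on definitions: charges are IAO charges and bond orders are Wiberg bond orders in the IAO basis. By that count C6-H6b has covered 39% of the way to its product bond order at the transition state, and C6-H6a has covered 29% of the way to its product bond order. For the new bond, H6a-H6b has covered 25% of the way to its product bond order. Over the set, the three forming and breaking bonds have made 31% of their change in bond order on average. Regarding where the saddle point sits on the path, the blind forecast that the transition state would be late does not hold: this is an early transition state.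

The motion across the top has a single imaginary frequency of 1149i cm-1, and H6a-H6b makes up 58% of the stretching of the three forming and breaking bonds in the imaginary mode.

The cost remains. Throughout, energies are given in electronic energy at B3LYP-D3(BJ)/def2-SVP in the gas phase, unless something else is named, and a barrier is counted from the minimum at the reactant end of the path. The computed step carries a 71.1 kcal/mol reaction energy in electronic energy between the minima at the two ends of the path at B3LYP-D3(BJ)/def2-SVP in the gas phase. Two further functionals were applied to the same geometries, giving a 95.4 kcal/mol barrier in electronic energy above the minimum at the reactant end of the path at M06-2X/def2-TZVP//B3LYP-D3(BJ)/def2-SVP in the gas phase. The other yields a 92.4 kcal/mol barrier in electronic energy above the minimum at the reactant end of the path at ωB97M-V/def2-TZVP//B3LYP-D3(BJ)/def2-SVP in the gas phase. At the level of the geometry itself the climb is an 89.0 kcal/mol barrier in electronic energy above the minimum at the reactant end of the path at B3LYP-D3(BJ)/def2-SVP in the gas phase. For this height, the blind forecast of 93.0 kcal/mol for the barrier in electronic energy above the minimum at the reactant end of the path at B3LYP-D3(BJ)/def2-SVP in the gas phase lies 4.0 kcal/mol over the calculated value.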